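The forecaster thought first of what stood on the page: two cumulenes. The step as drawn is `CC(C)(C)[CH:8]=[C:5]=O.CC(Cl)=[C:3]=[O:9]>>C/C(Cl)=[C:3]1\[C@@H:8](C(C)(C)C)[C:5](=O)[O:9]1`. The step drawn here, read from left to right, is a [2+2] cycloaddition of two ketenes to a 4-alkylidene beta-lactone (the diketene type). Partner A is `CC(C)(C)[CH:8]=[C:5]=O`, which bears C5 and C8, and partner B is `CC(Cl)=[C:3]=[O:9]`, which bears C3 and O9.

Read from the drawing alone, C8 in partner A carries the tert-butyl group and a hydrogen, and C5 is the central carbon of that ketene, bearing its carbonyl oxygen. C3 is the central carbon of partner B, double-bonded to O9 and to the carbon that holds the methyl group and the chlorine. The drawn product has a four-membered ring with a carbonyl group on one ring carbon and an exocyclic double bond on another. In that ring C8 is bonded to C3 and C5, and O9 is bonded to C3 and C5. Two bonds form, C8-C3 and C5-O9.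

From these structures the forecaster reasoned that C8 would be the nucleophilic end of partner A and C5 its electrophilic end. It reasoned that O9 would be the nucleophilic end of partner B and C3 its electrophilic centre. The forecaster assumed a concerted but strongly asynchronous closure. The forecaster argued that the carbon-carbon bond would lead, since chlorine should raise the electrophilicity of C3. The forecaster pictured negative charge building on O9 and then reaching C5. The carbon-oxygen bond would therefore lag at the transition state. For the distances the forecaster expected a forming carbon-carbon bond somewhat extended from its final single-bond length, and it expected a distinctly longer carbon-oxygen contact. The forecaster reasoned that two substituents would pull in opposite directions. Chlorine should lower the barrier somewhat, while the tert-butyl group on C8 should hinder the approach to C3 and raise it. The forecaster also assumed that both substituents would stabilise the cumulenes, which is mistaken, since chlorine destabilises a ketene. The forecaster inferred a figure for the climb from these opposing effects. The forecaster concluded that with one bond partly formed and the other hardly begun the transition state would be central.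

The calculation now supplies the numbers, one question at a time. Energies are given in electronic energy at ωB97X-D/def2-TZVP//B3LYP-D3(BJ)/def2-SVP in the gas phase, unless something else is named, and a barrier is counted from the complex of the two partners.

The frontier orbitals are the natural place to begin. Partner A has the HOMO of partner A at -6.2 eV at B3LYP-D3(BJ)/def2-SVP and the LUMO of partner A at -1.0 eV at B3LYP-D3(BJ)/def2-SVP. Partner B has the HOMO of partner B at -6.2 eV at B3LYP-D3(BJ)/def2-SVP and the LUMO of partner B at -1.9 eV at B3LYP-D3(BJ)/def2-SVP. The gap from the HOMO of partner B to the LUMO of partner A at B3LYP-D3(BJ)/def2-SVP, 5.3 eV, is larger than the gap from the HOMO of partner A to the LUMO of partner B at B3LYP-D3(BJ)/def2-SVP, 4.3 eV.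

The next question is where the charge goes. The charges are IAO charges and the bond orders are of Wiberg's kind, in the IAO basis, at B3LYP-D3(BJ)/def2-SVP. Partner A has given up 0.35 e of charge at the transition state, and partner B has taken up 0.35 e of charge at the transition state. Atom by atom, the terminal carbon of partner A pairs a charge of -0.36 e on C8 at the reactant end of the path with a charge of -0.27 e on C8 at the transition state. Its central carbon pairs a charge of 0.41 e on C5 at the reactant end of the path with a charge of 0.52 e on C5 at the transition state. In partner B the central carbon pairs a charge of 0.41 e on C3 at the reactant end of the path with a charge of 0.29 e on C3 at the transition state. The oxygen of that partner pairs a charge of -0.26 e on O9 at the reactant end of the path with a charge of -0.45 e on O9 at the transition state.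

Distances come next. The new carbon-carbon bond comes to C8-C3 at 1.52 Å at the product end of the path. On the way there the optimised structure has C8-C3 at 1.95 Å at the transition state. The forecast of 2.05 Å for C8-C3 came out 0.10 Å too long, which counts as a hit.

The new carbon-oxygen bond comes to C5-O9 at 1.39 Å at the product end of the path. The same optimised structure has C5-O9 at 2.19 Å at the transition state. The forecast of 2.45 Å for C5-O9 came out 0.26 Å too long.

Bond orders give a second measure of the two new bonds. The bond order of C8-C3 at the transition state, 0.47, is larger than that of C5-O9, 0.17. C8-C3 has made 47% of its change in bond order at the transition state, and C5-O9 has made 17% of its change in bond order. The two forming bonds have made 32% of their change in bond order on average, and the calculation assigns a synchronicity of 0.54 at the transition state. The other two sides of the ring, each drawn double in its partner, show C8-C5 with a bond order of 1.31 at the transition state and C3-O9 with a bond order of 1.53.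

On the position of this structure along the path, the blind forecast that the transition state would be central does not hold: this is an early transition state. At the transition state, C8-C3 is further along than C5-O9. Along the path C8-C3 changes before C5-O9, and the path has a single stage.

The energies remain. Over the whole step the calculation arrives at a reaction energy in electronic energy between the minima at the two ends of the path at ωB97X-D/def2-TZVP//B3LYP-D3(BJ)/def2-SVP in the gas phase that comes to -32.9 kcal/mol. The climb comes out as a barrier of 25.5 kcal/mol in electronic energy above the complex of the two partners at ωB97X-D/def2-TZVP//B3LYP-D3(BJ)/def2-SVP in the gas phase. The blind forecast of 27.0 kcal/mol for the barrier in electronic energy above the complex of the two partners at ωB97X-D/def2-TZVP//B3LYP-D3(BJ)/def2-SVP in the gas phase came out 1.5 kcal/mol too high, which counts as a hit.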